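In `CC(C)[C:5]#[N+:3][O-:4].c1csc([C:8]#[CH:6])c1>>CC(C)[c:5]1[n:3][o:4][cH:6][c:8]1-c1cccs1` two bonds have to be made, C5-C8 and O4-C6, and no bond is drawn as breaking. On the left, C5 carries the isopropyl group and is triple-bonded to N3, which bears a formal positive charge and is joined to O4, the atom with the formal negative charge. The other partner has a triple bond between C8, which carries the thiophene ring, and C6, the terminal carbon with its hydrogen. On the right, C5 is joined to C8 and O4 to C6, so C5, N3, O4, C6 and C8 make up a five-membered ring, with the isopropyl group on C5 and the thiophene ring on C8. As drawn, from left to right, this step is a 1,3-dipolar cycloaddition of a nitrile oxide to an alkyne.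

At the saddle point of this step the reacting atoms form a ring of five atoms. That saddle point and the minima on both sides were optimised at B3LYP-D3(BJ)/def2-SVP, and every other level here is a single point on those geometries. How high is the barrier at the geometry's own level? What do the other two levels give for the same saddle point, and what do all three give for the reaction energy? How far does each single-point barrier stand from the one at the geometry's own level?

Before any barrier, the convention: energies are given in electronic energy at B3LYP-D3(BJ)/def2-SVP in the gas phase and a barrier is counted from the separated molecules, unless something else is named. The calculation arrives at a barrier that comes to 10.2 kcal/mol in electronic energy above the separated molecules at B3LYP-D3(BJ)/def2-SVP in the gas phase. The first single point on these structures yields a barrier that comes to 16.0 kcal/mol in electronic energy above the separated molecules at M06-2X/6-311+G(d,p)//B3LYP-D3(BJ)/def2-SVP in the gas phase. The second single point, on the same saddle point and minima, returns a barrier that comes to 17.0 kcal/mol in electronic energy above the separated molecules at ωB97X-D/def2-TZVP//B3LYP-D3(BJ)/def2-SVP in the gas phase.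

Now the two ends of the step. The whole step comes out with a reaction energy that comes to -79.5 kcal/mol in electronic energy between the separate, relaxed molecules of the two sides at B3LYP-D3(BJ)/def2-SVP in the gas phase. From the first single point comes a reaction energy that comes to -78.6 kcal/mol in electronic energy between the separate, relaxed molecules of the two sides at M06-2X/6-311+G(d,p)//B3LYP-D3(BJ)/def2-SVP in the gas phase. From the second comes a reaction energy that comes to -78.8 kcal/mol in electronic energy between the separate, relaxed molecules of the two sides at ωB97X-D/def2-TZVP//B3LYP-D3(BJ)/def2-SVP in the gas phase.

What remains is the distance of each barrier from the one at the geometry's own level, taken in the same order. With B3LYP-D3(BJ)/def2-SVP as the reference, M06-2X/6-311+G(d,p)//B3LYP-D3(BJ)/def2-SVP gives a barrier, counted from the separated molecules, that is 5.8 kcal/mol higher, in electronic energy in the gas phase. For the remaining level, with B3LYP-D3(BJ)/def2-SVP as the reference, ωB97X-D/def2-TZVP//B3LYP-D3(BJ)/def2-SVP gives a barrier, counted from the separated molecules, that is 6.8 kcal/mol higher, in electronic energy in the gas phase.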